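Look at the reaction as drawn: `N#C[S@:2](=O)[O:9][CH2:6][C:1]#[CH:3]>>N#C[S@@:2](=O)([CH:3]=[C:1]=[CH2:6])=[O:9]`. What sits at the reacting atoms? On the left, S2 carries a cyano group and an oxo oxygen, and its third neighbour is O9. O9 is bonded to the methylene carbon C6, and C6 is joined to C1, the inner carbon of a terminal alkyne whose end, C3, bears one hydrogen.

The step drawn here, read from left to right, is a [2,3] rearrangement of a propargyl sulfinate to an allenyl sulfone.

Which bonds change? C6-O9 breaks, and C3-S2 forms, a new bond from sulfur to the alkyne end. C1-C6 rises to a double bond, O9-S2 rises to a double bond, and C3-C1 drops from triple to double. At the saddle point the reacting atoms form a ring of five atoms. What is new in the product? S2 now bears two oxo oxygens, the cyano group and C3, and the three carbons form an allene with C6 as its methylene end.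

In this class one molecule passes through the saddle point; level, geometries and harmonic frequencies: B3LYP-D3(BJ)/def2-SVP; an ideal gas, 298.15 K, 1 atm; barriers count from the reactant at its lowest located minimum. The Gibbs free energy of activation is the electronic barrier plus the changes in zero-point energy and thermal enthalpy, plus the entropy term, which is minus the temperature times the change in entropy. In electronic energy the barrier is 38.9 kcal/mol, in free energy 38.4 kcal/mol: this step's correction comes to -0.5 kcal/mol. Over 30 counted steps of the class: a median correction of +1.6 kcal/mol, 0.0 kcal/mol to +2.3 kcal/mol for four in five; this step's correction lies under that range. Adding 1.6 kcal/mol to the electronic barrier of each of these steps gave the one in free energy to within 1.6 kcal/mol in at least four cases in five: the margin to keep. 38.9 kcal/mol plus 1.6 kcal/mol makes 40.5 kcal/mol; computed: 38.4 kcal/mol; the gap, 2.1 kcal/mol, lies outside the margin.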